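In `C[C:1]#[N+:7][O-:8]`, a methyl group sits on C1, which is triply bonded to N7; N7 carries a formal positive charge and is bonded to O8, which carries a formal negative charge. In `CN(C)C(=O)[C:9]#[N:4]`, C9 is triply bonded to N4 and singly bonded to the carbonyl carbon of a dimethylamide group, whose nitrogen bears two methyl groups. N4 is a terminal atom with no substituent. The reaction as drawn is `C[C:1]#[N+:7][O-:8].CN(C)C(=O)[C:9]#[N:4]>>CN(C)C(=O)[c:9]1[o:8][n:7][c:1](C)[n:4]1`. As drawn, from left to right, this step is a 1,3-dipolar cycloaddition of a nitrile oxide to a cyano group. Two bonds form: C1-N4 joins the carbon end of the nitrile oxide to the nitrogen of the cyano group, and O8-C9 joins the oxygen end to the carbon of the cyano group. The product `CN(C)C(=O)[c:9]1[o:8][n:7][c:1](C)[n:4]1` is an oxadiazole, a five-membered ring that runs O8, N7, C1, N4, C9 and back to O8. C1-N7 and N4-C9, each a triple bond in its reactant, are ring bonds in the product, and the formal charges on N7 and O8 are absent from it. The barriers told here are electronic energies, all at B3LYP-D3(BJ)/def2-SVP; each barrier stands above the separated molecules; a solvent model enters by single points alone, on the geometries optimised in the gas phase. For this step a barrier of 8.0 kcal/mol in the gas phase stands beside one of 9.9 kcal/mol in a conductor-like polarizable continuum model of toluene, a shift of +1.9 kcal/mol with the change of medium. Looking at all 66 counted steps of this class, eight of ten shifts lie from +1.4 kcal/mol to +2.7 kcal/mol, around a median of +2.0 kcal/mol; this step belongs to those counted and lies within that span. For a further step that belongs to this class, the barrier in the conductor-like model of toluene is estimated as the one in the gas phase plus 2.0 kcal/mol; the margin that goes with the estimate is 0.7 kcal/mol, the farthest that the span runs from its median; what the margin covers is the shift's spread among the counted steps, not a model's error. Carried out on this step, the rule gives 8.0 kcal/mol plus 2.0 kcal/mol, that is 10.0 kcal/mol, and the calculation in the conductor-like model of toluene has 9.9 kcal/mol; the gap, 0.1 kcal/mol, lies inside the margin; the barrier in the gas phase, left as it is, lies 1.9 kcal/mol from the value computed in the conductor-like model of toluene.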